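Start with what you can read off the drawing: `O=S1(=O)c2c(Cl)cc(Cl)cc2N[CH:5]N1c1ccccc1.N#C[CH:9]=[CH2:3]>>N#C[CH:9][CH2:3][C@@H:5]1Nc2cc(Cl)cc(Cl)c2S(=O)(=O)N1c1ccccc1`. What sits on the reacting atoms? C5 carries one hydrogen and stands between two nitrogens: an amine nitrogen on the dichlorinated benzene ring, and a nitrogen that bears a phenyl group and the sulfonyl group. C3 is the methylene end of the acrylonitrile, and its neighbour C9 carries the cyano group. Which bonds change? C5-C3 forms, nothing breaks as drawn, and C3-C9 turns into a single bond. The step is an attack of a carbon radical on an alkene that carries an acceptor group.

What should you predict from these structures? The forecaster reasoned that the lone pair of the amine nitrogen would make the radical at C5 nucleophilic. It thought the cyano group would polarise the alkene toward attack at C3. That lone pair should also cost something, since its stabilisation of the radical would be lost once C5 turned tetrahedral. The forecaster concluded that the addition would be only moderately exothermic. It expected a fairly long forming bond at the saddle point. It assumed that much of the entropy cost of bringing the partners together would be paid ahead of the barrier. It judged that the barrier should stay low in electronic energy and that free energy corrections would add to it.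

How long is the forming bond? The computation finds a C5-C3 length of 2.27 Å at the transition state. Beside it stands C5-C3 at 1.57 Å at the path's end. The blind guess of 2.25 Å for C5-C3 in the transition structure was 0.02 Å too short. And the alkene bond? The optimised structures have C3-C9 of length 1.33 Å at the path's reactant end, C3-C9 at 1.36 Å in the transition structure and C3-C9 at 1.49 Å at the product end.

How large is the barrier? Now the energies: the zero is the partners' complex, in gas-phase free energy (Grimme's treatment of low modes, at 298 K and 1 atm). The structures and energies are those of a neural network potential, OrbMol v2. The step has to clear a 10.4 kcal/mol barrier. The blind guess of 10.5 kcal/mol for the barrier ended up 0.1 kcal/mol too high. And where does the step come to rest? It closes with a reaction energy of -9.8 kcal/mol between the path's two minima. Only one starting arrangement and conformer of the partners was followed. The potential was built to copy ωB97M-V with def2-TZVPD.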